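Which bonds change in the step `Clc1ccc([C:5]([CH2:7][O:1][CH:8]=[CH2:4])=[CH2:9])cc1>>Clc1ccc([C:5](=[CH2:7])[CH2:9][CH2:4][CH:8]=[O:1])cc1`, and how high is its barrier?

C4-C9 has to form and O1-C7 has to break; those are the one bond made and the one bond lost, and the four other changes are changes of bond order along the same chain. Read the reactant from one end. C4 is the methylene end of a vinyl group and is double-bonded to C8. C8 carries O1. O1 is joined to the methylene carbon C7, C7 is joined to C5, and C5 is double-bonded to the second methylene end, C9. C5 also bears the para-chlorophenyl ring. The reactant is thus an allyl vinyl ether, an open chain of six atoms from C4 to C9 with a double bond at each end, and its termini C4 and C9 are the atoms that have to meet. This is the bond pattern of a Claisen rearrangement.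

C4-C9 forms and O1-C7 breaks. O1 then stays bonded to C8 alone, C8-O1 rises to a double bond, and C4-C8 drops to a single bond. At the other end of the chain, C5-C9 drops to a single bond and C7-C5 rises to a double bond. The alkene at C5 thus runs to C7, which becomes the new methylene end. The para-chlorophenyl ring stays on C5, and the chlorine takes part in none of these changes. The product is an aldehyde, with O1 double-bonded to C8, and its carbon chain runs from C8 through the methylene groups C4 and C9 to C5. At the transition state of this step the reacting atoms form a ring of six atoms, a chair.

Each number in a solvent rests on single points at the gas-phase geometries, in electronic energy at B3LYP-D3(BJ)/def2-SVP, and is set against the gas phase; the barrier is counted from the minimum at the reactant end of the path; up to 0.5 kcal/mol counts as about the same. The calculation gives a barrier of 25.1 kcal/mol in the gas phase. The conductor-like model lowers the barrier by 0.4 kcal/mol in acetonitrile and lowers it by 0.2 kcal/mol in toluene: both count as about the same as in the gas phase. SMD lowers the barrier by 0.5 kcal/mol in acetonitrile and lowers it by 0.6 kcal/mol in toluene: the first counts as about the same as in the gas phase. Which of the two continuum models is used, the conductor-like one or SMD, moves the barrier by no more than 0.5 kcal/mol for either solvent. Charges are IAO charges. The labelled atoms are O1, C4, C5, C7, C8 and C9 of the chain as drawn; at them C4-C9 forms, O1-C7 breaks, C8-O1 and C7-C5 rise to double bonds, and C4-C8 and C5-C9 drop to single bonds. The labelled atoms bear 0.14 e more charge, whatever its sign, at the transition state than at the reactant end of the path. Take 100 steps computed alike whose labelled atoms bear over 0.10 e more charge, signs aside, at the transition state: acetonitrile in the conductor-like model lowers the barrier in 64 of them, leaves it about the same in 21 and raises it in 15; this step is among the 21 with about the same barrier; in SMD acetonitrile leaves this step's barrier about the same.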